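The forecaster thought of a trade on seeing `[cH:9]1c(c(c[c:1]([cH:2]1)O)O)[C@@H]1OC[C@@]2(CC=C(C)[C@H]1C2)CO.[CH3:8]>>[CH:9]1[C@@H:2]([C:1](=CC(O)=C1[C@H]1[C@H]2C(C)=CC[C@@](CO1)(C2)CO)O)[CH3:8]`: the ring would give up its aromatic stabilisation and would get a strong carbon-carbon sigma bond in exchange. In kind, the step is an addition of a small carbon radical to a carbon of a six-membered aromatic ring. C2 is the ring carbon that takes the methyl group, and C8 is the methyl carbon. The forecaster expected the step to be clearly exothermic, with an early transition state. The forecaster reasoned that the unpaired electron in the adduct would spread over C9, C1 and the other hydroxyl-bearing carbon, and that both oxygen lone pairs could help to stabilise it. It judged that the small neighbouring hydroxyl group would leave the approach to C2 nearly open. The methyl radical was thought to be close to neutral or slightly nucleophilic, so the forecaster concluded that the electron-rich ring would get no strong polar help. Spreading the spin should bring the barrier modestly below that of plain benzene. The forecaster argued that bringing two separate species together should add a free-energy charge for lost translation and rotation, and that this charge should supply almost all of the excess over the electronic barrier. Because the transition state should be early, the forecaster expected the forming C2-C8 bond to be long.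

Now for the energies: gas-phase free energy (low modes after Grimme, 298 K, 1 atm) is meant, counted from the separated molecules. A neural network potential named OrbMol v2 yielded energies and geometries. For the height of this step, the computation finds a 19.2 kcal/mol barrier. The blind guess of 16.0 kcal/mol for the barrier ended up 3.2 kcal/mol too low. The balance of the step comes out as a reaction energy of -2.4 kcal/mol between the separated, relaxed molecules of the two sides. The path began from one starting conformer.

Next, the geometry. Two ring bonds meet at the attacked carbon: C9-C2 and C2-C1. The substrate has C9-C2 of length 1.39 Å at the path's start and C2-C1 measuring 1.39 Å at the reactant end. The transition state shows C9-C2 of length 1.41 Å in the transition structure and C2-C1 measuring 1.41 Å at the saddle point. In the product the computed structure shows C9-C2 at 1.50 Å at the product end and C2-C1 measuring 1.50 Å at the path's product end.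

That leaves the new carbon-carbon bond to the methyl group. The product carries C2-C8 of length 1.55 Å at the path's end. The computed saddle point has C2-C8 at 2.17 Å in the transition state. The guess of 2.27 Å for C2-C8 proved 0.10 Å too long. The potential imitates ωB97M-V/def2-TZVPD. The energy of the separated reactants was raised by four tenths of a kcal/mol, to agree with DFT on related steps.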